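The bonds to be made and broken are read from `C[C:8]1=[CH:11][CH2:7][CH:9]=[C:5](c2cccc(F)c2)[CH2:4]1>>C[c:8]1[cH:11][cH:7][cH:9][c:5](-c2cccc(F)c2)[cH:4]1.[H][H]`. H7-C7 breaks. C4-H4 breaks. H7-H4 forms. The step drawn here, read from left to right, is a loss of dihydrogen from a cyclohexa-1,4-diene to an arene.

What is the reactant? It is a six-membered carbon ring, `C[C:8]1=[CH:11][CH2:7][CH:9]=[C:5](c2cccc(F)c2)[CH2:4]1`, with the atoms C8, C11, C7, C9, C5 and C4 in that order round the ring. The drawn double bonds are C11-C8 and C5-C9. C7 and C4 are the two methylene carbons of the ring, and two ring atoms lie between them on either side.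

What sits at the reacting atoms? C8 carries a methyl group. C5 carries a meta-fluorophenyl group, joined through a carbon-carbon single bond. C11 and C9 each bear one hydrogen. C7 bears H7 and one further hydrogen, and C4 bears H4 and one further hydrogen. C7 therefore stands between two ring carbons that each bear hydrogen, and C4 stands between the two ring carbons that bear the substituents.

Where do the two hydrogens go? H7 comes from C7 and H4 from C4, and they depart as one molecule, `[H][H]`.

What happens to the ring bonds? C7-C11 and C7-C9 gain double-bond character, and so do C8-C4 and C4-C5. C11-C8 and C5-C9 drop from drawn double bonds to ring bonds of the arene.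

What is new in the product? In `C[c:8]1[cH:11][cH:7][cH:9][c:5](-c2cccc(F)c2)[cH:4]1`, the six ring carbons form a benzene ring, and C7 and C4 each bear one hydrogen. The methyl group and the fluorophenyl group stand meta to each other across C4.

On geometries from B3LYP-D3(BJ)/def2-SVP throughout: electronic energies in the gas phase, with barriers from the reactant at its lowest located minimum. The barrier of this step: 46.3 kcal/mol at B3LYP-D3(BJ)/def2-SVP; 49.9 kcal/mol at ωB97M-V/def2-TZVP; the move, +3.6 kcal/mol. Over 73 steps of the class, computed alike, that change has a median of +3.6 kcal/mol; its middle eight tenths run from +3.2 kcal/mol to +4.0 kcal/mol: this step lies inside that span. The barrier at B3LYP-D3(BJ)/def2-SVP with the class's median added came within 0.4 kcal/mol of the barrier at ωB97M-V/def2-TZVP in eight of ten or more of these steps: allow for as much on a next step of the class. Held against this step: the sum, 49.9 kcal/mol, lies 0.0 kcal/mol from the barrier at ωB97M-V/def2-TZVP, 49.9 kcal/mol: inside the allowance.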